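The forecaster thought of a ketene and an aldehyde closing to a four-membered lactone as soon as it saw the structures. I stay with that first look and read the drawing. Partner A is `O=[C:1]=[CH:3]Cl`, which bears C1 and C3, and partner B is `[O:5]=[CH:9]C1CCC1`, which bears O5 and C9. C3 carries the chlorine. C9 carries the cyclobutyl ring. Two bonds form, C3-C9 and C1-O5. C3-C1 drops to a single bond, and C9-O5 drops to a single bond as well. The product is drawn with a four-membered ring.

Now I walk through the forecaster's reasoning, one step at a time. The forecaster reasoned that O5 would add into the empty in-plane orbital of C1. It thought C1 the most electrophilic site in the system. It argued that the chlorine on C3 should make C1 still more electrophilic. The forecaster expected C1-O5 to be short at the transition state. It expected C3-C9 to stay long there. The forecaster pictured one bond far along and the other only beginning. The forecaster judged the transition state central because the overall geometry would have left the reactants without reaching the product. On the energy, the forecaster thought an uncatalysed addition of this type would be costly by nature. It reasoned that the chlorine should ease that cost. It assumed the cyclobutyl group on C9 would ease it slightly as well.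

That is the whole forecast, and I put it down here. Now I turn to the calculation and take one question at a time. What kind of path is this? Along the path the bonds change in one stage.

Next I want the geometry of the saddle point, and I start with the carbon-carbon contact. The optimised structure has C3-C9 measuring 2.39 Å at the transition state. The forecast of 2.30 Å for C3-C9 is 0.09 Å shorter than the calculated value and counts as a hit. Beside that I set C3-C9 measuring 1.55 Å at the product end of the path. I write that down and move on.

The carbon-oxygen contact comes next. Here I find C1-O5 measuring 1.74 Å at the transition state. The forecast of 1.85 Å for C1-O5 is 0.11 Å longer than the calculated value and counts as a hit. For comparison I note C1-O5 measuring 1.36 Å at the product end of the path.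

Lengths alone leave me short of a measure of progress, so I go to the electrons. Bond orders are Wiberg bond orders in the IAO basis and charges are IAO charges, at B3LYP-D3(BJ)/def2-SVP. I read a C3-C9 bond order of 0.24 at the transition state beside a C1-O5 bond order of 0.47. The two drawn double bonds come next: I read a C3-C1 bond order of 1.37 and a C9-O5 bond order of 1.43. How far have the forming bonds come along the way? C3-C9 stands at 25% of its change in bond order, and C1-O5 stands at 44% of its change in bond order. The two forming bonds have made 34% of their change in bond order on average. The blind forecast that the transition state would be central does not hold: the transition state is early.

Now the frontier orbitals, since I want to know which way charge runs. I line up the HOMO of partner A at -6.6 eV at B3LYP-D3(BJ)/def2-SVP and the LUMO of partner A at -2.2 eV at B3LYP-D3(BJ)/def2-SVP. Then I line up the HOMO of partner B at -6.9 eV at B3LYP-D3(BJ)/def2-SVP and the LUMO of partner B at -0.8 eV at B3LYP-D3(BJ)/def2-SVP. The gap from the HOMO of partner B to the LUMO of partner A at B3LYP-D3(BJ)/def2-SVP, 4.7 eV, is smaller than the gap from the HOMO of partner A to the LUMO of partner B at B3LYP-D3(BJ)/def2-SVP, 5.7 eV. Where does the charge go at the saddle point? Partner B has given up 0.09 e of charge at the transition state, and partner A has taken up 0.09 e of charge at the transition state.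

That leaves the energy, and I need my convention in place before I touch it. Energies are given in electronic energy at M06-2X/def2-TZVP//B3LYP-D3(BJ)/def2-SVP in the gas phase, unless something else is named, and a barrier is counted from the separated molecules. For the whole step I write down a reaction energy in electronic energy between the separate, relaxed molecules of the two sides at M06-2X/def2-TZVP//B3LYP-D3(BJ)/def2-SVP in the gas phase that comes to -37.9 kcal/mol.

What does it cost to reach the saddle point? I split the climb into its parts. The electronic distortion energy of partner B at B3LYP-D3(BJ)/def2-SVP in the gas phase, 5.2 kcal/mol, is smaller than that of partner A, 19.8 kcal/mol. Against that cost stands an electronic interaction energy of -12.9 kcal/mol between the two distorted partners at the transition state at B3LYP-D3(BJ)/def2-SVP in the gas phase. The 19.8 kcal/mol of electronic energy to distort partner A, the 5.2 kcal/mol of electronic energy to distort partner B and the electronic interaction energy of -12.9 kcal/mol between them add up to the barrier of 12.1 kcal/mol in electronic energy above the separated molecules at B3LYP-D3(BJ)/def2-SVP in the gas phase.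

One number remains, the height itself on the convention I fixed. The calculation gives a 17.5 kcal/mol barrier in electronic energy above the separated molecules at M06-2X/def2-TZVP//B3LYP-D3(BJ)/def2-SVP in the gas phase. The blind forecast of 27.0 kcal/mol for the barrier in electronic energy above the separated molecules at M06-2X/def2-TZVP//B3LYP-D3(BJ)/def2-SVP in the gas phase lies 9.5 kcal/mol over the calculated value.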